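Look first at what sits on the reacting atoms. The diene `[CH2:3]=[CH:9][C:5](=[CH2:8])C(F)(F)F` carries a trifluoromethyl group on C5, an inner carbon of the four-carbon chain; its two ends, C3 and C8, are plain methylene groups, and C8 is the one joined directly to C5. The partner `C[N:7]=[O:1]` is a nitrogen-oxygen double bond with a methyl group on N7. What has to happen? C3-N7 forms and C8-O1 forms. C3-C9, C5-C8 and N7-O1 each drop to a single bond, while C9-C5 rises to a double bond. The product `CN1CC=C(C(F)(F)F)CO1` is a six-membered ring, and the trifluoromethyl group ends up on its double bond. At the saddle point the reacting atoms form a ring of six, in the endo shape.

How high would you put the climb with no computer at hand? The forecaster reasoned that the nitrogen-oxygen double bond is weak and polarised, and it reasoned that this makes the partner very reactive. It thought that the trifluoromethyl group makes the diene a poorer giver of electrons, which should push the barrier up somewhat. It expected an uneven closing of the two new bonds to offset part of that cost. For the reaction energy, the forecaster argued that two pi bonds are traded for two sigma bonds. It judged that the weakness of the nitrogen-oxygen pi bond should make the release of energy greater than in an all-carbon case.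

Now you need numbers, and numbers need a convention: the level is ωB97M-V/def2-TZVP//B3LYP-D3(BJ)/def2-SVP in the gas phase and the energies are given in electronic energy, unless something else is named; a barrier is counted from the separated molecules. For this saddle point the calculation finds an 11.3 kcal/mol barrier in electronic energy above the separated molecules at ωB97M-V/def2-TZVP//B3LYP-D3(BJ)/def2-SVP in the gas phase. On that height, the blind forecast of 14.0 kcal/mol for the barrier in electronic energy above the separated molecules at ωB97M-V/def2-TZVP//B3LYP-D3(BJ)/def2-SVP in the gas phase lies 2.7 kcal/mol over the calculated value. The blind forecast of -32.0 kcal/mol for the reaction energy in electronic energy between the separate, relaxed molecules of the two sides at ωB97M-V/def2-TZVP//B3LYP-D3(BJ)/def2-SVP in the gas phase lies 5.8 kcal/mol over the calculated value.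

Is that the barrier? It is one of several, all belonging to the same saddle point. Start with the vibrations: going from electronic energy to electronic energy with zero-point energy at B3LYP-D3(BJ)/def2-SVP in the gas phase raises the barrier, counted from the separated molecules, by 2.4 kcal/mol. The enthalpy of activation is the difference in enthalpy between the saddle point and the starting molecules, that is, the electronic difference with the zero-point and thermal terms added. Here going from electronic energy to enthalpy at B3LYP-D3(BJ)/def2-SVP in the gas phase raises the barrier, counted from the separated molecules, by 1.4 kcal/mol. Next comes the free energy, where going from electronic energy to free energy (harmonic, 1 atm) at B3LYP-D3(BJ)/def2-SVP in the gas phase raises the barrier, counted from the separated molecules, by 15.0 kcal/mol. With the low modes handled after Grimme you get a 26.7 kcal/mol barrier in free energy (low modes after Grimme, 1 atm) above the separated molecules at ωB97M-V/def2-TZVP//B3LYP-D3(BJ)/def2-SVP in the gas phase. What does the standard state do? Quoted for the harmonic treatment at the other standard state, the same saddle point has a 24.4 kcal/mol barrier in free energy (harmonic, 1 M) above the separated molecules at ωB97M-V/def2-TZVP//B3LYP-D3(BJ)/def2-SVP in the gas phase.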